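`Cc1ccc([C:8]#[C:3][CH2:5][N+:7](C)(C)[O-:4])cc1>>Cc1ccc([C:8](=[C:3]=[CH2:5])[O:4][N:7](C)C)cc1`

`C[N+:7](C)([O-:4])[CH2:5][C:3]#[C:8]c1ccc(C#N)cc1>>C[N:7](C)[O:4][C:8](c1ccc(C#N)cc1)=[C:3]=[CH2:5]`

One class holds both reactions shown: taken from left to right as drawn, either one is a [2,3] shift of propargylamine N-oxides to O-allenyl hydroxylamines.

Both reactions share one reacting skeleton, so I'll write the bond changes once. On each left-hand side, N7 carries two methyl groups, a formal positive charge and O4, which has a formal negative charge. The methylene carbon C5 links N7 to the alkyne carbon C3, and C3 is triple-bonded to C8, which bears the aryl ring. Each right-hand side is an O-allenyl hydroxylamine: a chain of C5, C3 and C8 joined by two double bonds, with O4 on C8 and N7 on O4. N7 and O4 have no formal charges there. The bond C8-O4 is new on the right-hand side, and C5-N7 is gone. C3-C5 rises to a double bond, and C8-C3 is triple on the left-hand side and double on the right-hand side. The one changed group is the aryl group on C8: 4-methylphenyl in the 4-methylphenyl member and 4-cyanophenyl in the 4-cyanophenyl member. On both sides of each reaction it stands directly on C8, an atom whose bonds change. Within that group, the methyl or cyano substituent sits on the ring carbon opposite the one bonded to C8, away from the atoms whose bonds change.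

Reactants and products keep the structures optimised at B3LYP-D3(BJ)/def2-SVP, where their harmonic frequencies are computed as well; lower means more negative or less positive, and a lower member is named only where the two differ by more than 1.0 kcal/mol; for both members the reaction energy is taken between the reactant and the product, each at its lowest located minimum, right-hand side less left-hand side; the four reaction energies are computed at B3LYP-D3(BJ)/def2-SVP for the gas phase; each free energy is that of ideal gases at 1 atm and 298.15 K.

The 4-methylphenyl member's reaction energy in electronic energy amounts to -18.6 kcal/mol, the 4-cyanophenyl member's to -20.7 kcal/mol; the two differ by 2.1 kcal/mol, with the 4-cyanophenyl member the lower.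

In free energy the reaction energy of the 4-methylphenyl member is -20.0 kcal/mol and that of the 4-cyanophenyl member -22.4 kcal/mol, so that the 4-cyanophenyl member lies 2.4 kcal/mol lower.

Subtracting the 4-methylphenyl member's reaction energy from the 4-cyanophenyl member's gives the energy of a formal exchange: the 4-cyanophenyl member's reaction forwards, the 4-methylphenyl member's backwards.

As the kind of energy changes, the 4-methylphenyl member's reaction energy shifts by -1.4 kcal/mol, the 4-cyanophenyl member's by -1.7 kcal/mol; that takes the difference from -2.1 kcal/mol to -2.4 kcal/mol: a change of 0.3 kcal/mol.

Within the class (46 counted pairs from 36 reactions), this change of the kind of energy shifts a reaction energy by 1.8 kcal/mol and the difference within a pair by 0.3 kcal/mol, median sizes; in eight pairs out of ten the difference changes by at most 1.0 kcal/mol; of 25 pairs with a lower member in electronic energy, that member is still the lower in free energy in 23, the other one in none, and the call is too close in 2; this pair was itself counted for the class.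

In the case of one more pair from this class, the difference in electronic energy serves as the estimate in free energy, to within 1.0 kcal/mol eight times out of ten; the ranking is kept in 23 of 25 ranked pairs; one reaction energy alone shifts by 1.8 kcal/mol in the median, at least double the 0.3 kcal/mol of a difference; agreement between the two settings is counted; the accuracy of the harmonic treatment is a separate matter.

This pair's own difference changes by 0.3 kcal/mol between the two settings, within the rule's 1.0 kcal/mol; the ranking is the same both times: the 4-cyanophenyl member lies lower in electronic energy and in free energy.

How often such an estimate holds was counted on some computed cases of the class; for further cases it may hold less often.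

On the same geometries the more reliable ωB97M-V/def2-TZVP gives electronic reaction energies of -12.5 kcal/mol for the 4-methylphenyl member and -14.9 kcal/mol for the 4-cyanophenyl member.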